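Let us take one molecule and ask it to do two different things. The reactant is `C[CH:1]([C:7]#N)[CH2:2][C:6](N)=O`: a carbon chain in which C1 bears a methyl group and the cyano group through C7, and C2 joins C1 to the amide carbon C6. That same molecule stands on the left of both channels.

What does channel 1 ask of it? Look at `C[CH:1]([C:7]#N)[CH2:2][C:6](N)=O>>C[CH:1]=[CH2:2].N#[C:7][C:6](N)=O`. Two bonds break, C1-C7 and C2-C6, and one bond forms, C6-C7. C1-C2 rises to a double bond. The products are two molecules, the alkene `[CH2:2]=[CH:1]C` and `N#[C:7][C:6](N)=O`, in which the cyano carbon is bonded to the amide carbon. The reacting atoms C1, C2, C6 and C7 form a ring of four atoms at the transition state.

And channel 2? Here it is: `C[CH:1](CC(N)=O)[C:7]#[N:3]>>C[CH:1](CC(N)=O)[N+:3]#[C-:7]`. The chain and the amide group are the same on both sides. C1-C7 breaks and C1-N3 forms, which gives one product, `[C-:7]#[N+:3][CH:1](C)CC(N)=O`, with the nitrogen on C1 where the carbon was. The reacting atoms C1, C7 and N3 form a ring of three atoms at the transition state.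

You see what the two channels share: each of them gives up C1-C7. You also see what differs: the number of other bonds that change, and the ring size. That leaves you with questions. How long is each changing bond at each saddle point? How large a share of its change has each bond made there? How high is each barrier?

Take the geometry of channel 1. Its optimised saddle point has C6-C7 at 1.83 Å and C1-C7 at 2.20 Å and C2-C6 at 1.70 Å at the transition state of channel 1. For shares of change you need a definition: bond orders are Wiberg bond orders in the IAO basis, at B3LYP-D3(BJ)/def2-SVP on the data set's geometries. With that in hand, look at the two breaking bonds: C1-C7 has made 79% of its change in bond order at the transition state of channel 1, and C2-C6 has made 28% of its change in bond order. For the forming bond, C6-C7 has made 57% of its change in bond order. How do the three stand against each other? C1-C7 is further along than C6-C7 at the transition state of channel 1, and C6-C7 is further along than C2-C6 at the transition state of channel 1.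

Now the three-atom ring. The saddle point shows C1-N3 at 2.06 Å and C1-C7 at 1.93 Å at the transition state of channel 2. On the shares of change there: C1-C7 has made 55% of its change in bond order, and C1-N3 has made 33% of its change in bond order.

Now you need energies, and a convention comes with them: unless something else is named, an energy here is an electronic energy at B3LYP-D3/TZVP in the gas phase, and a barrier is counted from the reactant as the data set optimised it on its own. The energies are the RGD1 data set's own, at B3LYP-D3/TZVP; the set assigned each saddle point to its reaction with a trained classifier and reports no path followed from any of them at a DFT level; bond orders and charges are ours, at B3LYP-D3(BJ)/def2-SVP on the data set's geometries.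

How high are the two barriers? In the computed energies, from channel 1 to channel 2 the barrier in electronic energy at B3LYP-D3/TZVP in the gas phase (above the reactant as the data set optimised it on its own) goes down by 38.2 kcal/mol, from 99.7 kcal/mol to 61.5 kcal/mol. The verdict on the fork: channel 2 has the lower barrier of the two channels told here.

What about the two product sides? On that point, the reaction energy in electronic energy at B3LYP-D3/TZVP in the gas phase (between the molecules of the two sides, each as the data set optimised it on its own) on channel 2, 20.5 kcal/mol, is lower than that on channel 1, 32.5 kcal/mol.

What sets the two saddle points apart? Begin with where each one stands between its two sides: the transition state is central in both channels. Then go to the one bond that both channels give up, and put the two pictures side by side. In length, C1-C7 at the transition state of channel 2, 1.93 Å, is shorter than that bond at the transition state of channel 1, 2.20 Å. In bond order, the share of its change in bond order that C1-C7 has made at the transition state of channel 2, 55%, is smaller than that at the transition state of channel 1, 79%.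

Does the C1-C7 distance at the transition state go along with the barrier here? In this pair the lower barrier in electronic energy at B3LYP-D3/TZVP in the gas phase goes with the shorter C1-C7 distance at the transition state.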